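Which bonds have to be made and broken in `CS[C:7](=[S:8])[O:6][CH2:1][CH2:2]c1ccccc1F>>CS[C:7]([SH:8])=[O:6].Fc1ccccc1[CH:2]=[CH2:1]`?

As drawn, from left to right, this step is a Chugaev elimination.

One bond forms, H2-S8, and two break, H2-C2 and C1-O6. Three further bonds change their order: C2-C1 rises to a double bond, O6-C7 rises to a double bond, and C7-S8 drops to a single bond.

Now take the reactant, `CS[C:7](=[S:8])[O:6][CH2:1][CH2:2]c1ccccc1F`, and find these atoms in it. The carbon C7 carries three groups: S8 by a double bond, O6 by a single bond, and a methylthio group, whose sulfur is bonded to C7 and to a methyl group. S8 is bonded to C7 alone. O6 links C7 to C1, a methylene carbon. C1 is bonded to C2, a second methylene carbon, and C2 bears H2, one further hydrogen and a benzene ring. That ring has a fluorine on the carbon next to the one bonded to C2. In the reactant, S8 and H2 are linked through C7, O6, C1 and C2. Neither the fluorine nor the methylthio group takes part in any of the bond changes.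

At the saddle point the reacting atoms H2, S8, C7, O6, C1 and C2 form a ring of six atoms.

One molecule gives two products. In `CS[C:7](=[O:6])[SH:8]`, S8 bears the former H2, and C7 bears O6 by its double bond and keeps the methylthio group. In `[CH2:1]=[CH:2]c1ccccc1F`, C1 bears two hydrogens, and C2 bears one hydrogen and the fluorinated ring.

Both barriers count from the reactant at its lowest located minimum, at B3LYP-D3(BJ)/def2-SVP in the gas phase, with geometries and harmonic frequencies of that level; in this class one molecule passes through the saddle point.

Vibrations keep half a quantum each even at absolute zero: the zero-point energy; its change on the way to the saddle point goes into the barrier.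

In electronic energy 40.2 kcal/mol, with zero-point energy 35.2 kcal/mol: this reaction's correction comes to -5.0 kcal/mol.

109 reactions counted for the class: a median correction of -4.5 kcal/mol, four in five between -5.2 kcal/mol and -3.6 kcal/mol.

For a further reaction of the class: its electronic barrier less 4.5 kcal/mol, margin 0.9 kcal/mol: enough in at least four of five counted reactions.

Here: 40.2 kcal/mol less 4.5 kcal/mol leaves 35.7 kcal/mol, against 35.2 kcal/mol computed: 0.5 kcal/mol apart, inside the margin.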